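Faced with `Clc1cccc([C:4]([CH:7]=[C:9]=[O:10])=[O:5])c1.CO[C:2]#[CH:8]>>CO[c:2]1[o:5][c:4](-c2cccc(Cl)c2)[cH:7][c:9](=[O:10])[cH:8]1`, the forecaster thought first of C9 and O5 as the two ends of the chain that would take up the alkyne. The step drawn here, read from left to right, is a [4+2] cycloaddition of an alpha-oxoketene with an alkyne to a 4H-pyran-4-one. Partner A is `[O:10]=[C:9]=[CH:7][C:4](=[O:5])c1cccc(Cl)c1`, which bears C4, O5, C7, C9 and O10, and partner B is `[CH:8]#[C:2]OC`, which bears C2 and C8.

What can anyone read from these drawings alone? C9 is the central carbon of the ketene, bonded to O10 and C7, and O5 is the ketone oxygen on C4. C2 carries the methoxy group and C8 is the terminal carbon of the triple bond. The bonds O5-C2 and C9-C8 have to form. The product ring has six atoms.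

The forecaster reasoned that C9 should be strongly electrophilic because O10 and the conjugated aryl ketone would both pull electron density from it. It reasoned that the lone pair of the methoxy group should push density into the triple bond and make C8 the nucleophilic end. The forecaster pictured C8 attacking C9 first, and it pictured O5 swinging in to C2 only then. The forecaster expected the carbon-carbon bond to be the more developed one at the saddle point, and it expected the oxygen-carbon bond to be still long. The forecaster judged the polarity match between the two molecules to be good, so it expected a low barrier from the complex. The forecaster concluded that the transition state should be early because bond formation would be so uneven and the ring closure should release much energy.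

Each of those claims needs its own number. Where do the reacting atoms stand at the saddle point? Start with C9-C8. The optimised structure shows C9-C8 measuring 2.11 Å at the transition state. The forecast of 2.05 Å for C9-C8 came out 0.06 Å too short, which counts as a hit. Next comes the other new bond, O5-C2. The calculation has O5-C2 measuring 2.66 Å. The forecast of 2.75 Å for O5-C2 came out 0.09 Å too long, which counts as a hit.

How do those two distances compare with the finished bonds? The ring closes with C9-C8 measuring 1.46 Å at the product end of the path and O5-C2 measuring 1.35 Å.

How much bonding is present at the saddle point? Bond orders are Wiberg bond orders in the IAO basis and charges are IAO charges, at B3LYP-D3(BJ)/def2-SVP. The two new bonds stand at a bond order of 0.30 for C9-C8 at the transition state and a bond order of 0.02 for O5-C2. How far is that along the way to the product? C9-C8 has covered 27% of the way to its product bond order, and O5-C2 has covered 2% of the way to its product bond order. The two forming bonds have made 15% of their change in bond order on average. Where does the saddle point sit on the path? The blind forecast that the transition state would be early holds: the transition state is early.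

What passes between the two molecules on the way up? Partner A has taken up 0.23 e of charge at the transition state. Which pair of frontier orbitals stands closer? The gap from the HOMO of partner B to the LUMO of partner A at B3LYP-D3(BJ)/def2-SVP, 4.5 eV, is smaller than the gap from the HOMO of partner A to the LUMO of partner B at B3LYP-D3(BJ)/def2-SVP, 8.4 eV.

The energies come next, and they need a stated footing. The level is ωB97M-V/def2-TZVP//B3LYP-D3(BJ)/def2-SVP in the gas phase and the energies are given in electronic energy, unless something else is named; a barrier is counted from the complex of the two partners. How much is released over the whole step? The calculation puts the step at a reaction energy in electronic energy between the minima at the two ends of the path at ωB97M-V/def2-TZVP//B3LYP-D3(BJ)/def2-SVP in the gas phase that comes to -64.0 kcal/mol. What must each molecule pay to reach the geometry of the saddle point? The electronic distortion energy of partner A at B3LYP-D3(BJ)/def2-SVP in the gas phase, 15.9 kcal/mol, is larger than that of partner B, 5.2 kcal/mol. In return the saddle point carries an electronic interaction energy of -18.5 kcal/mol between the two distorted partners at the transition state at B3LYP-D3(BJ)/def2-SVP in the gas phase.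

That leaves the height of the climb from the complex, checked over several functionals. The barrier in electronic energy above the complex of the two partners in the gas phase, always with the saddle point and the minima on both sides as optimised at B3LYP-D3(BJ)/def2-SVP, comes to 9.2 kcal/mol at B3LYP-D3(BJ)/def2-SVP, 8.4 kcal/mol at PBE0-D3(BJ)/def2-SVP, 9.3 kcal/mol at PBE0-D3(BJ)/def2-TZVP, 13.8 kcal/mol at ωB97X-D/def2-TZVP and 14.0 kcal/mol at ωB97M-V/def2-TZVP. The blind forecast of 13.0 kcal/mol for the barrier in electronic energy above the complex of the two partners at ωB97M-V/def2-TZVP//B3LYP-D3(BJ)/def2-SVP in the gas phase came out 1.0 kcal/mol too low, which counts as a hit.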